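Start with what sits on the reacting atoms in `C/[N+:4]([CH2-:5])=[CH:3]\c1ccc(F)cc1.FC[C:9]#[CH:7]>>C[N:4]1[CH2:5][CH:7]=[C:9](CF)[C@@H:3]1c1ccc(F)cc1`. The ylide `[CH2-:5]/[N+:4](C)=[CH:3]/c1ccc(F)cc1` has three atoms to work with: C3, N4 and C5. C3 carries the fluorinated aryl ring and one hydrogen and is drawn double-bonded to N4. N4 carries a methyl group and the formal plus charge. C5 is a bare methylene end with the formal minus charge. The partner `[CH:7]#[C:9]CF` is a terminal alkyne: C9 carries the fluoromethyl group and C7 carries only a hydrogen.

Any chemist sees the fork at once. Two carbon-carbon bonds must form, and the alkyne can lie across the ylide in two ways. The substituted carbon at substituted carbon path joins C3 to C9 and C5 to C7, and gives `C[N:4]1[CH2:5][CH:7]=[C:9](CF)[C@@H:3]1c1ccc(F)cc1`. The substituted carbon at unsubstituted carbon path joins C3 to C7 and C5 to C9, and gives `C[N:4]1[CH2:5][C:9](CF)=[CH:7][C@@H:3]1c1ccc(F)cc1`. Each product is a five-membered ring containing N4. In each, C3-N4 drops to a single bond, and the alkyne's triple bond ends as a double bond in the ring. The two rings differ in one place: the fluoromethyl group stands next to the aryl-bearing C3 in the first and next to C5 in the second.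

The forecaster reasoned that the aryl group on C3 and the fluoromethyl group on C9 would get in each other's way on the first path. It expected that this trouble would last into the product and would already be felt at the transition state. The forecaster thought that the second path would be the roomiest arrangement. The forecaster also reasoned that C3 would be the more nucleophilic end of the ylide and that C7 would be the more electrophilic alkyne carbon. Contact between those two carbons should then be the electronically preferred one. Both effects were thought to point the same way. The forecaster expected that the substituted carbon at unsubstituted carbon path would have the lower barrier.

Energies are given in electronic energy at ωB97M-V/def2-TZVP//B3LYP-D3(BJ)/def2-SVP in the gas phase and a barrier is counted from the separated molecules, unless something else is named. The blind forecast that the substituted carbon at unsubstituted carbon path would have the lower barrier does not hold: the barrier in electronic energy above the separated molecules at ωB97M-V/def2-TZVP//B3LYP-D3(BJ)/def2-SVP in the gas phase on the substituted carbon at substituted carbon path, -4.2 kcal/mol, and that on the substituted carbon at unsubstituted carbon path, -4.3 kcal/mol, are about the same.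

What do the two saddle points look like? At each one the reacting atoms form a ring of five atoms, with both new bonds still open gaps. Take the first path. C5-C7 at the transition state of the substituted carbon at substituted carbon path, 2.45 Å, is shorter than C3-C9, 2.63 Å. The bond orders are of Wiberg's kind, in the IAO basis, at B3LYP-D3(BJ)/def2-SVP. How far have these two contacts come? C3-C9 has covered 12% of the way to its product bond order at the transition state of the substituted carbon at substituted carbon path, and C5-C7 has covered 18% of the way to its product bond order.

Now the same questions for the second path, where C3 faces the bare alkyne carbon. C5-C9 at the transition state of the substituted carbon at unsubstituted carbon path, 2.54 Å, is longer than C3-C7, 2.47 Å. In terms of bond order, C3-C7 has covered 17% of the way to its product bond order at the transition state of the substituted carbon at unsubstituted carbon path, and C5-C9 has covered 15% of the way to its product bond order. At the transition state of the substituted carbon at unsubstituted carbon path, C3-C7 and C5-C9 are about equally far along. Reading the two structures side by side, the transition state is early in both paths.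

A chemist planning to make one of these rings will want the gap between the two barriers. The barrier in electronic energy above the separated molecules at ωB97M-V/def2-TZVP//B3LYP-D3(BJ)/def2-SVP in the gas phase of the substituted carbon at unsubstituted carbon path and that of the substituted carbon at substituted carbon path lie 0.1 kcal/mol apart, which counts as about the same. The substituted carbon at unsubstituted carbon path and the substituted carbon at substituted carbon path lie too close to name a winner.

The two products are isomers, the same ring with the fluoromethyl group moved by one position, and their energies can be set side by side. The reaction energy in electronic energy between the separate, relaxed molecules of the two sides at ωB97M-V/def2-TZVP//B3LYP-D3(BJ)/def2-SVP in the gas phase on the substituted carbon at unsubstituted carbon path, -92.0 kcal/mol, is higher than that on the substituted carbon at substituted carbon path, -93.3 kcal/mol. At this level, these energies do not bear out the forecaster's guess that the crowding on the first path would last into its product.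

One last pair of barriers remains to read. The barrier in electronic energy above the separated molecules at B3LYP-D3(BJ)/def2-SVP in the gas phase on the substituted carbon at substituted carbon path, -6.0 kcal/mol, and that on the substituted carbon at unsubstituted carbon path, -5.4 kcal/mol, are about the same.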